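`C[C:3](=[O:8])[C:6](C1OCCO1)=[C:1]=[O:5].C[CH:9]=[O:4]`

What does replacing the 1,3-dioxolan-2-yl group on C6 by a cyanomethyl group do to the barrier of the addition `C[C:3](=[O:8])[C:6](C1OCCO1)=[C:1]=[O:5].C[CH:9]=[O:4]>>C[C:3]1=[C:6](C2OCCO2)[C:1](=[O:5])[O:4][C@@H:9](C)[O:8]1`, whose cyanomethyl partner is `CC(=O)C(=C=O)CC#N`?

The varied group stands on C6. C6 is bonded to C1 and C3, and it takes part in neither of the two forming bonds. The 1,3-dioxolan-2-yl group joins C6 through a ring carbon that bears two oxygens. The cyanomethyl group joins C6 through a methylene end that carries the cyano group. Two bonds form: C1-O4 joins the aldehyde oxygen to the ketene carbon, and O8-C9 joins the oxygen on C3 to the aldehyde carbon. C9-O4 drops to a single bond. O8-C3 drops to a single bond. C3-C6 rises to a double bond. C6-C1 drops to a single bond. The varied group therefore sits next to C1, an atom that gains a bond.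

The forecaster reasoned that the nitrile would pull density out of C6 and the ketene fragment and make C1 more electrophilic. It judged the cyanomethyl group small enough to leave the acylketene undisturbed. It expected the 1,3-dioxolan-2-yl group to pull less strongly by induction and to take up more room near the ketene end. The forecaster concluded that the cyanomethyl member would have the lower barrier, and it guessed a size for the gap.

Unless something else is named, an energy here is an electronic energy at ωB97M-V/def2-TZVP on geometries from B3LYP-D3(BJ)/def2-SVP in the gas phase, and a barrier is counted from the separated molecules. The blind forecast that the cyanomethyl member would have the lower barrier holds: the barrier in electronic energy above the separated molecules at ωB97M-V/def2-TZVP//B3LYP-D3(BJ)/def2-SVP in the gas phase for the 1,3-dioxolan-2-yl member, 6.8 kcal/mol, is higher than that for the cyanomethyl member, 5.1 kcal/mol. Turning to size, the blind forecast of 1.5 kcal/mol for the gap by which the cyanomethyl member would lie below the other, both barriers taken in electronic energy above the separated molecules at ωB97M-V/def2-TZVP//B3LYP-D3(BJ)/def2-SVP in the gas phase, came out 0.2 kcal/mol too small, which counts as a hit. Stated from one member to the other, the barrier in electronic energy above the separated molecules at ωB97M-V/def2-TZVP//B3LYP-D3(BJ)/def2-SVP in the gas phase of the cyanomethyl member lies 1.7 kcal/mol below that of the 1,3-dioxolan-2-yl member.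

Now each member's transition state, bond by bond. Charges are IAO charges and bond orders are Wiberg bond orders in the IAO basis, at B3LYP-D3(BJ)/def2-SVP. The transition state is early in both members. C1 stands next to the varied group, and the question there is how long C1-O4 is. C1-O4 at the transition state of the cyanomethyl member, 2.10 Å, is longer than that bond at the transition state of the 1,3-dioxolan-2-yl member, 2.04 Å. Then comes the bond on the side of C3. O8-C9 at the transition state of the cyanomethyl member, 2.33 Å, is longer than that bond at the transition state of the 1,3-dioxolan-2-yl member, 2.14 Å. Taking each member alone, O8-C9 at the transition state of the 1,3-dioxolan-2-yl member, 2.14 Å, is longer than C1-O4, 2.04 Å, and O8-C9 at the transition state of the cyanomethyl member, 2.33 Å, is longer than C1-O4, 2.10 Å.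

O4 is the aldehyde oxygen that meets C1. The charge on O4 at the transition state of the cyanomethyl member, -0.38 e, is more positive than that at the transition state of the 1,3-dioxolan-2-yl member, -0.41 e. The two members are about the same in the charge on O8, the charge on C1 and the charge on C9, all at the transition state.

For the end of the step, the reaction energy in electronic energy between the separate, relaxed molecules of the two sides at ωB97M-V/def2-TZVP//B3LYP-D3(BJ)/def2-SVP in the gas phase for the cyanomethyl member, -36.4 kcal/mol, is lower than that for the 1,3-dioxolan-2-yl member, -33.3 kcal/mol. The barrier in electronic energy above the separated molecules at B3LYP-D3(BJ)/def2-SVP in the gas phase for the 1,3-dioxolan-2-yl member, 1.3 kcal/mol, and that for the cyanomethyl member, 1.1 kcal/mol, are about the same.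

Does the O8-C9 distance at the transition state go along with the barrier here?

In this pair the lower barrier in electronic energy above the separated molecules at ωB97M-V/def2-TZVP//B3LYP-D3(BJ)/def2-SVP in the gas phase goes with the longer O8-C9 distance at the transition state.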